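`C/[N:3]=[N+:2](\C)[N-:6]c1ccccc1Cl.Br[C:5]#[CH:4]`

Start with the ring of five reacting atoms at the saddle point, N3, N2, N6, C4 and C5, and here is the reaction that holds them: `C/[N:3]=[N+:2](\C)[N-:6]c1ccccc1Cl.Br[C:5]#[CH:4]>>C[N:3]1[N:2](C)[N:6](c2ccccc2Cl)[CH:4]=[C:5]1Br`. As drawn, from left to right, this step is a 1,3-dipolar cycloaddition of an azimine to an alkyne.

What do you see on the left? N3 carries a methyl group and is double-bonded to N2, which carries the second methyl group and the formal plus charge. N6 carries the chlorophenyl group and the formal minus charge. In the partner, C5 bears the bromine, C4 bears the hydrogen, and C5-C4 is a triple bond. Which bonds must change? N3-C5 forms, and N6-C4 forms as well. N3-N2 drops to a single bond, and C5-C4 drops to a double bond.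

The saddle point and the minima on both sides were optimised at B3LYP-D3(BJ)/def2-SVP, and each further level is a single point on those geometries. So you have two open questions. What does each level give, and by how much does each differ from the level of the geometries? One convention for all that comes: energies are given in electronic energy at B3LYP-D3(BJ)/def2-SVP in the gas phase, unless something else is named, and a barrier is counted from the separated molecules.

How high is the barrier, then? The calculation gives a barrier in electronic energy above the separated molecules at B3LYP-D3(BJ)/def2-SVP in the gas phase that comes to 9.1 kcal/mol. Now the first single point: here you get a barrier in electronic energy above the separated molecules at B3LYP-D3(BJ)/def2-TZVP//B3LYP-D3(BJ)/def2-SVP in the gas phase that comes to 13.2 kcal/mol. The second single point brings a barrier in electronic energy above the separated molecules at PBE0-D3(BJ)/def2-TZVP//B3LYP-D3(BJ)/def2-SVP in the gas phase that comes to 12.1 kcal/mol. The third yields a barrier in electronic energy above the separated molecules at ωB97M-V/def2-TZVP//B3LYP-D3(BJ)/def2-SVP in the gas phase that comes to 13.3 kcal/mol. The fourth gives you a barrier in electronic energy above the separated molecules at ωB97X-D/def2-SVP//B3LYP-D3(BJ)/def2-SVP in the gas phase that comes to 12.8 kcal/mol.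

What about the two ends of the path? Begin with a reaction energy in electronic energy between the separate, relaxed molecules of the two sides at B3LYP-D3(BJ)/def2-SVP in the gas phase that comes to -61.2 kcal/mol. The first single point has a reaction energy in electronic energy between the separate, relaxed molecules of the two sides at B3LYP-D3(BJ)/def2-TZVP//B3LYP-D3(BJ)/def2-SVP in the gas phase that comes to -53.5 kcal/mol. The second has a reaction energy in electronic energy between the separate, relaxed molecules of the two sides at PBE0-D3(BJ)/def2-TZVP//B3LYP-D3(BJ)/def2-SVP in the gas phase that comes to -62.2 kcal/mol. Then comes a reaction energy in electronic energy between the separate, relaxed molecules of the two sides at ωB97M-V/def2-TZVP//B3LYP-D3(BJ)/def2-SVP in the gas phase that comes to -62.3 kcal/mol. The fourth single point yields a reaction energy in electronic energy between the separate, relaxed molecules of the two sides at ωB97X-D/def2-SVP//B3LYP-D3(BJ)/def2-SVP in the gas phase that comes to -67.5 kcal/mol.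

And the shifts in the barrier? Take them in the same order. Set against B3LYP-D3(BJ)/def2-SVP, B3LYP-D3(BJ)/def2-TZVP//B3LYP-D3(BJ)/def2-SVP raises the barrier, counted from the separated molecules, by 4.1 kcal/mol, both in electronic energy in the gas phase. As for the second single point, set against B3LYP-D3(BJ)/def2-SVP, PBE0-D3(BJ)/def2-TZVP//B3LYP-D3(BJ)/def2-SVP raises the barrier, counted from the separated molecules, by 3.0 kcal/mol, both in electronic energy in the gas phase. For the third, set against B3LYP-D3(BJ)/def2-SVP, ωB97M-V/def2-TZVP//B3LYP-D3(BJ)/def2-SVP raises the barrier, counted from the separated molecules, by 4.2 kcal/mol, both in electronic energy in the gas phase. Finally, set against B3LYP-D3(BJ)/def2-SVP, ωB97X-D/def2-SVP//B3LYP-D3(BJ)/def2-SVP raises the barrier, counted from the separated molecules, by 3.7 kcal/mol, both in electronic energy in the gas phase.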